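`O=[c:1]1[o:8][c:2](-c2ccc(Cl)cc2)[n:6][s:4]1>>O=[C:1]=[O:8].Clc1ccc([C:2]#[N+:6][S-:4])cc1`

`C[Si](C)(C)C[c:2]1[n:6][s:4][c:1](=O)[o:8]1>>C[Si](C)(C)C[C:2]#[N+:6][S-:4].O=[C:1]=[O:8]`

The two reactions shown share their class: either one, taken from left to right as drawn, is a loss of carbon dioxide from a 1,3,4-oxathiazol-2-one to a nitrile sulfide.

One group separates the two structures: the 4-chlorophenyl group of the 4-chlorophenyl member is replaced by a (trimethylsilyl)methyl group in the (trimethylsilyl)methyl member. The left-hand side of each reaction is a single molecule, a five-membered ring that runs C1, O8, C2, N6, S4 and back to C1, with an exocyclic oxygen on C1. The right-hand side of each holds two molecules: carbon dioxide, which contains C1 and O8, and a nitrile sulfide, the open chain C2, N6, S4, with a formal positive charge on N6 and a formal negative charge on S4. In both members, C2-O8 breaks and S4-C1 breaks, and the ring is gone. The right-hand side joins no new pair of atoms; it draws C2-N6 as a triple bond and C1-O8 as a double bond. The changed group sits on C2 on both sides of each reaction, and C2 is an atom whose bonds change. In the 4-chlorophenyl member, C2 carries a carbon of the benzene ring, with the chlorine para to that bond. In the (trimethylsilyl)methyl member, C2 carries a methylene carbon, which bears the silicon and its three methyl groups.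

Right-hand side less left-hand side, taken between the separate, relaxed molecules of the two sides: that is either member's reaction energy; the four reaction energies are electronic energies, computed for the gas phase; a difference of 1.0 kcal/mol or less is too close to call; above that, the lower reaction energy is the more negative or less positive one; the four numbers rest on the structures optimised at B3LYP-D3(BJ)/def2-SVP.

Taken at M06-2X/def2-TZVP, the reaction energy is 17.6 kcal/mol in the 4-chlorophenyl member's case and 15.9 kcal/mol in the (trimethylsilyl)methyl member's: a difference of 1.7 kcal/mol, and the (trimethylsilyl)methyl member lies lower.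

The 4-chlorophenyl member has a reaction energy of 22.3 kcal/mol at ωB97M-V/def2-TZVP, the (trimethylsilyl)methyl member one of 20.4 kcal/mol: a difference of 1.9 kcal/mol, and the (trimethylsilyl)methyl member lies lower.

On paper, the (trimethylsilyl)methyl member's reaction forwards and the 4-chlorophenyl member's backwards add up to an exchange, whose energy is the (trimethylsilyl)methyl member's reaction energy less the 4-chlorophenyl member's.

The 4-chlorophenyl member's reaction energy shifts by +4.7 kcal/mol between M06-2X/def2-TZVP and ωB97M-V/def2-TZVP; the (trimethylsilyl)methyl member's shifts by +4.5 kcal/mol; the difference reads -1.7 kcal/mol at M06-2X/def2-TZVP and -1.9 kcal/mol at ωB97M-V/def2-TZVP and so changes by 0.2 kcal/mol.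

In this class, where 189 pairs of 157 reactions are counted, one reaction energy shifts by 4.6 kcal/mol and a pair's difference by 0.1 kcal/mol (median sizes); in eight pairs out of ten the difference changes by 0.2 kcal/mol at most; 49 pairs can be ranked at M06-2X/def2-TZVP, and at ωB97M-V/def2-TZVP the ranking is unchanged in 48, reversed in none and lost, as too close, in 1; that count includes this pair.

If the pair is a new one of this class, take the difference as it stands at M06-2X/def2-TZVP and use that value at ωB97M-V/def2-TZVP: eight pairs out of ten stay within 0.2 kcal/mol; in 48 of the 49 ranked pairs the lower member stays the same; the 0.1 kcal/mol of a difference compares with 4.6 kcal/mol for a reaction energy on its own: at least double; what is measured is the change of level, not the error of either level.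

Held against that rule, this pair's difference changes by 0.2 kcal/mol, within the rule's 0.2 kcal/mol; the ranking is the same both times: the (trimethylsilyl)methyl member lies lower at M06-2X/def2-TZVP and at ωB97M-V/def2-TZVP.

How often such an estimate holds was counted on some computed cases of the class; for further cases it may hold less often.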